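`C[C:3]1(C)[C:2](=O)[C:9](C)(C)[C:4]1=N`

Which of the bonds C3-C4, C9-C2, C3-C2 and C9-C4 have to break, and which have to become double, in `C[C:3]1(C)[C:2](=O)[C:9](C)(C)[C:4]1=N>>C[C:3](C)=[C:2]=O.C[C:9](C)=[C:4]=N`? In this step, as in every member of its class, two carbon-carbon bonds break and two carbon-carbon single bonds become double bonds; the members are steps that start from one molecule, all from two public data sets and recomputed here. Membership goes by the changing bonds and by which of them share an atom, not by what else the molecule bears; the largest member has 10 non-hydrogen atoms.

What is the starting molecule? It is one four-membered carbon ring, with its atoms in the order C3, C2, C9, C4. C2 carries an oxygen by a double bond, which makes it a ketone carbon. C4, the ring atom opposite C2, carries a nitrogen by a double bond, and that nitrogen bears one hydrogen, an imine group. C3 and C9, the two ring atoms that stand between them, each carry two methyl groups and bear no hydrogen.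

Which ring bonds are lost? C3-C4 breaks, and C9-C2 breaks. These two bonds lie on opposite sides of the ring and share no atom. Each of them joins a dimethyl carbon to a carbon with a double bond to oxygen or nitrogen. At the saddle point, the calculation has the reacting atoms in a ring of four atoms.

What is new in the products? The carbon ring is gone, and two open molecules stand in its place. C3-C2 rises to a double bond, and C9-C4 rises to a double bond. The first product, `C[C:3](C)=[C:2]=O`, is a ketene: C2 now bears double bonds to C3 and to oxygen, and C3 bears its two methyl groups. The second, `C[C:9](C)=[C:4]=N`, is a ketenimine: C4 now bears double bonds to C9 and to nitrogen, and C9 bears its two methyl groups.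

Counted from the minimum at the reactant end of the path: electronic energies, gas phase, geometries from B3LYP-D3(BJ)/def2-SVP throughout. This step's barrier is 52.1 kcal/mol at B3LYP-D3(BJ)/def2-SVP and 59.3 kcal/mol at ωB97M-V/def2-TZVP: it moves by +7.2 kcal/mol. That move has a median of +4.6 kcal/mol in its class (67 steps computed alike) and runs from +2.3 kcal/mol to +6.7 kcal/mol in eight of ten: this step lies over the upper end of that span. The barrier at ωB97M-V/def2-TZVP of a next step computed alike is estimated by its barrier at B3LYP-D3(BJ)/def2-SVP with the class's median added, give or take 2.3 kcal/mol: the sum lay that near in eight of ten or more of the steps counted. With nothing added this step's barrier at B3LYP-D3(BJ)/def2-SVP lies 7.2 kcal/mol from the one at ωB97M-V/def2-TZVP; the class's median brings it to 56.7 kcal/mol, which is 2.6 kcal/mol off: outside the allowance. The 67 steps counted include this step.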